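`C[S@@:5](=[O:2])[S:7][CH2:1]C1CCCC1`

Which atoms make up the ring in which the bonds change? At the saddle point the reacting atoms form a ring of five: C1, S7, S5, O2 and H1.

What does that ring come from? The reaction as drawn is `C[S@@:5](=[O:2])[S:7][CH2:1]C1CCCC1>>C[S:5][OH:2].C1CCC([CH:1]=[S:7])C1`.

The step drawn here, read from left to right, is a syn elimination of a thiosulfinate over five centres, giving a thiocarbonyl compound and a sulfenic acid.

What sits at the reacting atoms of the starting molecule, `C[S@@:5](=[O:2])[S:7][CH2:1]C1CCCC1`? S5 is a stereocentre, as drawn, and bears a methyl group, a doubly bonded oxygen, O2, and a single bond to a second sulfur, S7. S7 links S5 to C1. C1 is a methylene carbon carrying a cyclopentyl group and two hydrogens, of which H1 is the one that takes part.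

Which bonds change? Three drawn bonds are involved: H1-O2 forms, while H1-C1 and S7-S5 break. C1-S7 rises to a double bond, and S5-O2 drops to a single bond.

What is new in the products? One is `C[S:5][OH:2]`, in which O2 carries the former H1 and S5 bears the methyl group and O2 alone. The other is `[S:7]=[CH:1]C1CCCC1`, in which C1 bears the cyclopentyl group, one hydrogen and a doubly bonded S7.

B3LYP-D3(BJ)/def2-SVP for energies, geometries and harmonic frequencies alike, an ideal gas at 298.15 K and 1 atm; in this class one molecule passes through the saddle point, and barriers count from the reactant at its lowest located minimum.

A free energy of activation holds more than the electronic barrier: the changes in zero-point energy and thermal enthalpy, and the entropy change times minus the temperature.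

This step's correction, -4.7 kcal/mol, is the barrier in free energy, 12.0 kcal/mol, less the electronic barrier, 16.7 kcal/mol.

-0.7 kcal/mol is the entropy term by itself: translation and nearly all rotation of the single molecule carry through to the saddle point unchanged.

96 steps of the class are counted: their median correction is -3.2 kcal/mol, and four of five run from -4.1 kcal/mol to -2.8 kcal/mol; this step's correction lies under that range.

With 3.2 kcal/mol taken off, the electronic barrier met the barrier in free energy within 0.9 kcal/mol in at least four of five counted steps; the same serves for a further step of the class.

Checked on this step itself: 13.5 kcal/mol from the rule, 12.0 kcal/mol from the calculation, a distance of 1.5 kcal/mol, outside the margin.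

How often such an estimate holds was counted on some computed cases of the class; for further cases it may hold less often.

A basis as small as def2-SVP describes oxidised sulfur poorly. B3LYP-D3(BJ)/def2-SVP puts this step's electronic barrier too low: on the same geometries ωB97M-V/def2-TZVP gives 26.9 kcal/mol.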